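`c1c[cH:2][cH:8][n:9]n1`

Student: If a paper quotes a barrier for this ring closure in pyridazine, how high is that barrier, and by how much does the number differ from one level of theory to another?

Tutor: Let us begin with the bonds. One new bond has to be made, C2-N9. C2 and N9 are both neighbours of C8 in the reactant `c1c[cH:2][cH:8][n:9]n1`, a six-membered ring of four carbons and two adjacent nitrogens. Joining them closes a three-membered ring of C2, C8 and N9 inside the old ring. The product is `C1=C[C@@H:2]2[N+:9](=[CH:8]2)[N-]1`. As drawn, N9 carries a formal positive charge and a double bond to C8, and the other nitrogen carries a formal negative charge. C2 now has four single bonds and has become a stereocentre. No bond is broken as drawn; the whole step reads `c1c[cH:2][cH:8][n:9]n1>>C1=C[C@@H:2]2[N+:9](=[CH:8]2)[N-]1`.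

That is what the structures tell us. Two questions stay open. How high is the saddle point above the reactant minimum? And how much does the answer depend on the level that is asked? To treat them we need a convention, and here it is: the level is B3LYP-D3(BJ)/def2-SVP in the gas phase and the energies are given in electronic energy, unless something else is named; a barrier is counted from the minimum at the reactant end of the path. The saddle point and the minima on both sides of it were optimised at that level, and every other level is a single-point evaluation on those same structures.

Now the barriers, taking the same functional without its dispersion term, and then the two levels with the triple-zeta basis set. For this closure, the barrier in electronic energy above the minimum at the reactant end of the path in the gas phase, always with the saddle point and the minima on both sides as optimised at B3LYP-D3(BJ)/def2-SVP, comes to 93.3 kcal/mol at B3LYP-D3(BJ)/def2-SVP, 92.8 kcal/mol at B3LYP/def2-SVP, 94.9 kcal/mol at M06-2X/def2-TZVP and 95.3 kcal/mol at ωB97M-V/def2-TZVP.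

The other end of the path comes next: how does the bicyclic product stand against pyridazine? At the geometry's own level the step has an 88.7 kcal/mol reaction energy in electronic energy between the minima at the two ends of the path at B3LYP-D3(BJ)/def2-SVP in the gas phase. Leaving out the dispersion term gives an 88.2 kcal/mol reaction energy in electronic energy between the minima at the two ends of the path at B3LYP/def2-SVP//B3LYP-D3(BJ)/def2-SVP in the gas phase. The next level returns an 87.4 kcal/mol reaction energy in electronic energy between the minima at the two ends of the path at M06-2X/def2-TZVP//B3LYP-D3(BJ)/def2-SVP in the gas phase. The remaining level yields an 88.2 kcal/mol reaction energy in electronic energy between the minima at the two ends of the path at ωB97M-V/def2-TZVP//B3LYP-D3(BJ)/def2-SVP in the gas phase.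

Only now do we turn to your second question, the shifts against the geometry's own level, in the same order of levels. As for the dispersion correction, at B3LYP-D3(BJ)/def2-SVP, in electronic energy, the D3(BJ) dispersion term moves the barrier, counted from the minimum at the reactant end of the path, by 0.5 kcal/mol, which counts as about the same. For the single points with another functional and basis set, going from B3LYP-D3(BJ)/def2-SVP to M06-2X/def2-TZVP//B3LYP-D3(BJ)/def2-SVP, in electronic energy in the gas phase, raises the barrier, counted from the minimum at the reactant end of the path, by 1.6 kcal/mol. Finally, going from B3LYP-D3(BJ)/def2-SVP to ωB97M-V/def2-TZVP//B3LYP-D3(BJ)/def2-SVP, in electronic energy in the gas phase, raises the barrier, counted from the minimum at the reactant end of the path, by 2.0 kcal/mol.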